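How far along its path does the saddle point of this step lie, and where does that place it among the steps of its class? At the reactant end of the path, before any bond has started to change, the two molecules are still intact. The reaction as drawn is `[BH3-:9][NH3+:4].FC(F)(F)[C:1](C1CCCC1)=[O:8]>>[BH2:9][NH2:4].FC(F)(F)[C@@H:1](C1CCCC1)[OH:8]`. The step drawn here, read from left to right, is a transfer of two hydrogens from an amine borane to a carbonyl group.

The amine borane `[BH3-:9][NH3+:4]` has a single bond between B9 and N4. B9 carries three hydrogens, one of them H9, and a formal negative charge. N4 carries three hydrogens, one of them H4, and a formal positive charge. The carbonyl compound `FC(F)(F)[C:1](C1CCCC1)=[O:8]` has a double bond between C1 and O8. Beside O8, C1 bears two carbon groups: a trifluoromethyl group and a cyclopentyl group. The trifluoromethyl group has three fluorine atoms on one carbon. The cyclopentyl group is a ring of five carbon atoms, attached through one of them. At this end of the path, C1 carries no hydrogen, and O8 carries none either.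

Two bonds form and two break. H4 is the hydrogen that passes from nitrogen to oxygen: H4-N4 breaks and H4-O8 forms. H9 is the hydrogen that passes from boron to carbon: B9-H9 breaks and H9-C1 forms. The two hydrogens leave neighbouring atoms, B9 and N4, and arrive on neighbouring atoms, C1 and O8. C1-O8 drops to a single bond in the same step. B9-N4 is drawn as a single bond on both sides of the reaction. The remaining two hydrogens on B9 and the remaining two on N4 stay where they are.

The alcohol `FC(F)(F)[C@@H:1](C1CCCC1)[OH:8]` has C1 bearing the former H9, O8, the trifluoromethyl group and the cyclopentyl group, four different groups, drawn with a defined configuration. O8 now bears the former H4 as a hydroxyl group. The other product, `[BH2:9][NH2:4]`, has two hydrogens on B9 and two on N4, and its drawing shows no formal charges.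

A bond's progress is the share made of its change in Wiberg bond order from end to end of the path; the energies, electronic, in the gas phase, at B3LYP-D3(BJ)/def2-SVP, count from the complex of the two partners. 5.8 kcal/mol up to the saddle point, -22.4 kcal/mol from end to end of the path. The saddle point has H4-O8 at 1.43 Å (bond order 0.24), H9-C1 at 1.42 Å (bond order 0.39), H4-N4 at 1.12 Å (bond order 0.65) and B9-H9 at 1.36 Å (bond order 0.53). The 235 steps of its class, computed alike, have a median of 38% for how far the four forming and breaking bonds have come at the saddle point, and eight of ten lie between 34% and 40%; here it is 34% on the mean: this step lies at the lower edge of that span, within a point of its end. Of these steps the half with a reaction energy of -17.5 kcal/mol or under has its saddle points at a median of 36%, the other half at 39%: in this class the bonds have come less far at the saddle points of the more downhill steps; this step is of the more downhill half. Taken class by class, 167 classes computed alike: the classes' saddle points lie at a median of 26% in the third with the most downhill median reaction energies (-107.9 kcal/mol to -35.0 kcal/mol), 39% in the middle third, 51% in the third at the uphill end (-7.8 kcal/mol to +38.4 kcal/mol); this step's class, at -17.5 kcal/mol, belongs to the middle third; for related steps textbooks know this direction, the more downhill the earlier the saddle point, as the Hammond postulate. Eight of ten or more of the steps of this step's class keep within 4 points of its median; allow for as much on a next step of the class; less far the more downhill that next step is.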